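`C[C:1]1(C)[CH:5]=[CH:4][C:7](c2ccccc2Cl)=[CH:6][S:3]1>>C[C:1](C)=[CH:5]/[CH:4]=[C:7](/c1ccccc1Cl)[CH:6]=[S:3]`

`CC[C:7]1=[CH:6][S:3][C:1](C)(C)[CH:5]=[CH:4]1>>CC/[C:7]([CH:6]=[S:3])=[CH:4]/[CH:5]=[C:1](C)C`

The two reactions shown share their class: either one, taken from left to right as drawn, is a six-electron ring opening of a 2H-thiopyran, in which the bond from sulfur to the saturated ring carbon breaks, to an open-chain thiocarbonyl compound with a cis middle double bond.

Both reactions work on the same six-membered ring: walk round it and you meet S3, C1, C5, C4, C7 and C6, with two methyl groups on C1 and one hydrogen each on C5, C4 and C6. On the left-hand side of each reaction the ring is closed, sulfur sits between C1 and C6 with a single bond to each, and the ring's double bonds are C5-C4 and C7-C6. On the right-hand side of each reaction stands an open chain with S3 at one end and C1 at the other, running S3, C6, C7, C4, C5, C1. The bond that is gone is S3-C1, which breaks. The double bonds of the right-hand side stand in new places: S3-C6 rises to a double bond, C1-C5 rises to a double bond and C4-C7 rises to a double bond, while C5-C4 drops to a single bond and C7-C6 drops to a single bond. The one group that changes is the one on C7: the 2-chlorophenyl member has a benzene ring there, with chlorine on the ring carbon next to the point of attachment, and the ethyl member has an ethyl group, joined through its methylene carbon. On either side the group is attached directly to C7, and C7 is an end of C4-C7 and of C7-C6: the group sits on an atom whose bonds change. From the broken bond it sits further off: C6 lies between C7 and S3, and C4 and C5 lie between C7 and C1.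

Structures are not part of the comparison: reactants and products are those optimised at B3LYP-D3(BJ)/def2-SVP for both levels; right-hand side less left-hand side, taken between the reactant and the product, each at its lowest located minimum: that is either member's reaction energy; which member has the lower, that is the more negative, reaction energy is said only for differences above 1.0 kcal/mol; what is compared throughout is the electronic reaction energy in the gas phase.

For the reaction energy at B3LYP-D3(BJ)/def2-SVP the calculation returns 13.5 kcal/mol for the 2-chlorophenyl member and 10.5 kcal/mol for the ethyl member: the ethyl member is lower in reaction energy by 3.0 kcal/mol.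

The 2-chlorophenyl member has a reaction energy of 12.4 kcal/mol at B3LYP-D3(BJ)/def2-TZVP, the ethyl member one of 10.3 kcal/mol; the two differ by 2.1 kcal/mol, with the ethyl member the lower.

On paper, the ethyl member's reaction forwards and the 2-chlorophenyl member's backwards add up to an exchange, whose energy is the ethyl member's reaction energy less the 2-chlorophenyl member's.

The 2-chlorophenyl member's reaction energy shifts by -1.1 kcal/mol between B3LYP-D3(BJ)/def2-SVP and B3LYP-D3(BJ)/def2-TZVP; the ethyl member's shifts by -0.2 kcal/mol; the difference was -3.0 kcal/mol and becomes -2.1 kcal/mol: a change of 0.9 kcal/mol.

In this class, where 263 pairs of 242 reactions are counted, this change of level shifts a reaction energy by 0.6 kcal/mol and the difference within a pair by 0.4 kcal/mol, median sizes; in eight pairs out of ten the difference changes by at most 0.7 kcal/mol; a lower member can be named at B3LYP-D3(BJ)/def2-SVP in 222 pairs: at B3LYP-D3(BJ)/def2-TZVP the same member is lower in 216, the other in none, and the call is too close in 6; this pair is part of that count.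

Given a further pair from this class, the difference at B3LYP-D3(BJ)/def2-SVP serves as the estimate at B3LYP-D3(BJ)/def2-TZVP, to within 0.7 kcal/mol eight times out of ten; of the 222 ranked pairs the ranking survives in 216; single reaction energies are shifted more, but less than twice as much: 0.6 kcal/mol against 0.4 kcal/mol in the median; agreement between the two settings is counted; the accuracy of either level is a separate matter.

Held against that rule, this pair's difference changes by 0.9 kcal/mol, outside the rule's 0.7 kcal/mol; and the ethyl member keeps the lower reaction energy from B3LYP-D3(BJ)/def2-SVP to B3LYP-D3(BJ)/def2-TZVP.

How often such an estimate holds was counted on some computed cases of the class; for further cases it may hold less often.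

B3LYP-D3(BJ)/def2-TZVP puts the reaction energies too low: on the same geometries ωB97M-V/def2-TZVP gives +19.6 kcal/mol for the 2-chlorophenyl member and +17.5 kcal/mol for the ethyl member.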